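`Cl[C:1]([CH:3]=[CH2:4])=[CH2:6].c1coc([C:7](c2ccco2)=[S:2])c1`

Two furyl rings sit on the thiocarbonyl carbon C7, each joined through the ring carbon beside its oxygen, and a chlorine atom sits on C1, an inner carbon of the diene and the neighbour of the methylene end C6: `Cl[C:1]([CH:3]=[CH2:4])=[CH2:6].c1coc([C:7](c2ccco2)=[S:2])c1>>Cl[C:1]1=[CH:3][CH2:4][C:7](c2ccco2)(c2ccco2)[S:2][CH2:6]1`. As drawn, from left to right, this step is a hetero-Diels-Alder reaction of a diene with a thiocarbonyl compound. The diene `[CH2:4]=[CH:3][C:1](=[CH2:6])Cl` is a chain of four carbons in the sequence C6, C1, C3, C4, with double bonds C1-C6 and C3-C4 joined through the single bond C1-C3. C3 carries one hydrogen and stands beside the other methylene end, C4. The thiocarbonyl compound `[S:2]=[C:7](c1ccco1)c1ccco1` has the double bond C7-S2; S2 is terminal and bears nothing beyond C7, and C7 bears no hydrogen. Two bonds form: C4-C7 joins a methylene end to the thiocarbonyl carbon, and C6-S2 joins the other methylene end to sulfur. C7-S2, C1-C6 and C3-C4 each drop to a single bond, and C1-C3 rises to a double bond. The product `Cl[C:1]1=[CH:3][CH2:4][C:7](c2ccco2)(c2ccco2)[S:2][CH2:6]1` holds a new six-membered ring of one sulfur and five carbons, in which C7 is a quaternary carbon bearing both furyl rings, C4 and S2, sulfur is a thioether link between C7 and C6, and the chlorine stands on the ring double bond at C1. On geometries from B3LYP-D3(BJ)/def2-SVP throughout: electronic energies in the gas phase, with barriers from the separated molecules. +6.6 kcal/mol: by so much this step's barrier moves from B3LYP-D3(BJ)/def2-SVP, 7.5 kcal/mol, to ωB97M-V/def2-TZVP, 14.1 kcal/mol. The median move among 148 steps of its class computed alike is +6.1 kcal/mol; eight of ten of those steps lie between +3.9 kcal/mol and +7.2 kcal/mol: this step lies inside that span. The barrier at B3LYP-D3(BJ)/def2-SVP with the class's median added came within 2.2 kcal/mol of the barrier at ωB97M-V/def2-TZVP in eight of ten or more of these steps: allow for as much on a next step of the class. Before anything is added, this step's two barriers stand 6.6 kcal/mol apart; the sum comes to 13.6 kcal/mol with the median, 0.5 kcal/mol away: within the allowance. The 148 steps counted do not include this step.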